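`COc1cccc(-[c:5]2[n:6][s:1][c:9](=O)[o:4]2)c1>>COc1cccc([C:5]#[N+:6][S-:1])c1.O=[C:9]=[O:4]`

`O=[c:9]1[o:4][c:5](-c2ccc(Cl)cc2)[n:6][s:1]1>>O=[C:9]=[O:4].Clc1ccc([C:5]#[N+:6][S-:1])cc1`

Read from left to right, both reactions drawn here are of one class: each is a loss of carbon dioxide from a 1,3,4-oxathiazol-2-one to a nitrile sulfide.

What stays the same in the 3-methoxyphenyl member and the 4-chlorophenyl member is the ring that comes apart. It has five atoms, linked in the sequence C5, N6, S1, C9, O4 and back to C5. C9 is a carbonyl carbon: it bears an oxygen outside the ring and is bonded to both S1 and O4. In each member the bonds C5-O4 and S1-C9 break, and no new bond forms between separate atoms. The ring opens at these two places and gives two products. One holds C9, O4 and the carbonyl oxygen: this is carbon dioxide, with C9 drawn double-bonded to each oxygen. The other is the nitrile sulfide, a chain of C5, N6 and S1, with C5 and N6 drawn joined by a triple bond, a positive formal charge on N6 and a negative one on S1. The one group changed is the aryl group on C5, an atom that loses a bond in the reaction: 3-methoxyphenyl in one member, 4-chlorophenyl in the other. The methoxy group and the chlorine stand further off, meta and para on that aryl ring, and stay there in the nitrile sulfide.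

The geometries come from B3LYP-D3(BJ)/def2-SVP for both levels; all barriers here are electronic energies in the gas phase; both members' barriers are counted from the reactant at its lowest located minimum; no lower barrier is named where the two lie within 1.0 kcal/mol.

At M06-2X/def2-TZVP, the 3-methoxyphenyl member has a barrier of 39.8 kcal/mol and the 4-chlorophenyl member one of 40.9 kcal/mol; between the two lies a gap of 1.1 kcal/mol, the 3-methoxyphenyl member being the lower.

At ωB97M-V/def2-TZVP the barrier is 40.8 kcal/mol for the 3-methoxyphenyl member and 42.0 kcal/mol for the 4-chlorophenyl member; the 3-methoxyphenyl member's is the lower by 1.2 kcal/mol.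

Going from M06-2X/def2-TZVP to ωB97M-V/def2-TZVP, the barrier of the 3-methoxyphenyl member moves by +1.0 kcal/mol, that of the 4-chlorophenyl member by +1.1 kcal/mol; taken as the 4-chlorophenyl member's barrier less the 3-methoxyphenyl member's, the gap is +1.1 kcal/mol at M06-2X/def2-TZVP and +1.2 kcal/mol at ωB97M-V/def2-TZVP, a move of 0.1 kcal/mol.

Over 189 counted pairs, made of 157 reactions of this class, a single barrier moves by a median of 1.1 kcal/mol, the gap of a pair by a median of 0.1 kcal/mol, signs left aside; eight of ten gaps keep within 0.3 kcal/mol; among the 97 pairs with a called gap at M06-2X/def2-TZVP the order is the same at ωB97M-V/def2-TZVP for 96, the other way round for none and too close to call for 1; this pair is one of those counted.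

Should a further pair of this class come up, the gap at ωB97M-V/def2-TZVP is usually found within 0.3 kcal/mol of the gap at M06-2X/def2-TZVP; a barrier by itself moves by 1.1 kcal/mol in the median, at least twice as far as a gap (0.1 kcal/mol); what is counted is how the change of level carries through a pair, not the error of either level.

Worked on this pair: a move of 0.1 kcal/mol, within the 0.3 kcal/mol that eight of ten keep; and the order stands: the lower barrier is the 3-methoxyphenyl member's at M06-2X/def2-TZVP and at ωB97M-V/def2-TZVP.

How often such an estimate holds was counted on some computed cases of the class; for further cases it may hold less often.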